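`O=[N+]([O-])c1cccc([C:4](=[O:3])[CH2:1][B:5]2OCCCO2)c1`

A ketone opens the drawing: on the carbonyl carbon C4 sit the oxygen O3, a benzene ring with a nitro group in the meta position, and the methylene carbon C1. The step as drawn is `O=[N+]([O-])c1cccc([C:4](=[O:3])[CH2:1][B:5]2OCCCO2)c1>>O=[N+]([O-])c1cccc([C:4]([O:3][B:5]2OCCCO2)=[CH2:1])c1`. As drawn, from left to right, this step is a 1,3-shift of boron from carbon to oxygen in an alpha-boryl ketone.

C4 carries no hydrogen. C1 carries two hydrogens, and beside C4 its other neighbour is the boron atom B5. B5 belongs to a six-membered ring built from boron, two oxygens and three methylene carbons. Its three neighbours in the reactant are those two ring oxygens and C1. The carbonyl oxygen O3 has C4 as its one neighbour, and along the chain of atoms it stands two bonds from C1 and three bonds from B5. The formal charges of the drawing sit on the nitro group, on its nitrogen and one of its oxygens.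

The bond B5-C1 breaks, and B5-O3 forms. C1-C4 rises to a double bond, and C4-O3 drops to a single bond. In the product, boron bears three oxygens, O3 bridges C4 and B5, and C1 is a methylene end doubly bonded to C4.

In the steps of this class one molecule passes through the saddle point; either barrier is a height above the reactant at its lowest located minimum; energies, harmonic frequencies and geometries are from B3LYP-D3(BJ)/def2-SVP, gas phase. Zero-point energy is what a molecule's vibrations keep at absolute zero; a barrier takes in its change from starting point to saddle point. The electronic barrier of this step, 29.1 kcal/mol, becomes 27.4 kcal/mol with zero-point energy: the correction amounts to -1.7 kcal/mol. Four in five corrections among 88 counted steps of this class fall between -2.0 kcal/mol and -0.1 kcal/mol; the median is -1.4 kcal/mol; the step told here lies inside that range. Taking 1.4 kcal/mol off the electronic barrier of each of these steps gave the one with zero-point energy to within 1.3 kcal/mol in at least four cases in five: the margin to keep. What the median correction gives here, 27.7 kcal/mol, misses the computed 27.4 kcal/mol by 0.3 kcal/mol: inside the margin.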